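`[CH2:9]=[CH:5][CH:7]=[CH2:3].C1CC1[CH:2]=[O:6]`

What does a fluorine on C3 do to the barrier when a diene adds to the aldehyde `[O:6]=[CH:2]C1CC1`?

Both members share this aldehyde, in which C2 bears the cyclopropyl group and is double-bonded to O6. The diene is `[CH2:9]=[CH:5][CH:7]=[CH2:3]` in the hydrogen member and `[CH2:9]=[CH:5]/[CH:7]=[CH:3]/F` in the fluoro member. Two bonds form, C9-C2 and C3-O6. C5-C7 rises to a double bond, while C9-C5, C7-C3 and C2-O6 each drop to a single bond. The one group that varies stands on C3, a diene end and an atom that gains a new bond: hydrogen in one member, fluorine in the other. The cyclopropyl group on C2 is common to both.

The forecaster reasoned that the aldehyde carbon C2 would be the electrophilic site. It expected C9-C2 to run ahead of C3-O6 and positive character to spread over C5, C7 and C3. Fluorine should pull electron density through the bonds and make the diene a poorer nucleophile. It should also donate a lone pair into the electron-poor C3. The forecaster judged that this donation would win because C3 would become the most electron-deficient diene carbon. The forecaster thought that an oxygen lone pair would also interact with the carbon-fluorine antibonding orbital as the ring closed. The forecaster expected a lowered donor orbital and some lone-pair repulsion toward oxygen to work against this. The forecaster concluded that the fluoro member would have the lower barrier. The forecaster also judged how wide the gap would be.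

The level is ωB97M-V/def2-TZVP//B3LYP-D3(BJ)/def2-SVP in the gas phase and the energies are given in electronic energy, unless something else is named; a barrier is counted from the separated molecules. On the direction of the effect: the blind forecast that the fluoro member would have the lower barrier holds: the barrier in electronic energy above the separated molecules at ωB97M-V/def2-TZVP//B3LYP-D3(BJ)/def2-SVP in the gas phase for the fluoro member, 25.2 kcal/mol, is lower than that for the hydrogen member, 29.0 kcal/mol. As for its size, the blind forecast of 1.5 kcal/mol for the gap by which the fluoro member would lie below the other, both barriers taken in electronic energy above the separated molecules at ωB97M-V/def2-TZVP//B3LYP-D3(BJ)/def2-SVP in the gas phase, came out 2.3 kcal/mol too small. Stated from one member to the other, the barrier in electronic energy above the separated molecules at ωB97M-V/def2-TZVP//B3LYP-D3(BJ)/def2-SVP in the gas phase of the fluoro member lies 3.8 kcal/mol below that of the hydrogen member.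

Now the two transition states. By bond order is meant the Wiberg bond order in the IAO basis, at B3LYP-D3(BJ)/def2-SVP. The bond to ask about is the one at the atom that carries the change, C3-O6. In the calculation, C3-O6 has covered 38% of the way to its product bond order at the transition state of the hydrogen member, and C3-O6 has covered 33% of the way to its product bond order at the transition state of the fluoro member. Turning to C9-C2 and the two forming distances, the two members are about the same in the C9-C2 distance, the C3-O6 distance and the share of its change in bond order that C9-C2 has made, all at the transition state.

At the end of the step, the reaction energy in electronic energy between the separate, relaxed molecules of the two sides at ωB97M-V/def2-TZVP//B3LYP-D3(BJ)/def2-SVP in the gas phase for the hydrogen member, -24.1 kcal/mol, is higher than that for the fluoro member, -32.1 kcal/mol. Finally, the barrier in electronic energy above the separated molecules at B3LYP-D3(BJ)/def2-SVP in the gas phase for the hydrogen member, 24.4 kcal/mol, is higher than that for the fluoro member, 20.9 kcal/mol.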